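Notes to self on `C/[C:9](O)=[C:4](\N)[O:8][OH:7]>>C[C@H:9](O)/[C:4](N)=[O+:8]\[O-:7]`. Start with what the drawing shows. In `C/[C:9](O)=[C:4](\N)[O:8][OH:7]` the C4-C9 double bond carries four groups: C9 has a methyl group and a hydroxyl group, C4 has an amino group and the hydroperoxy chain O8-O7-H7. So H7 sits at the end of a chain whose other end is joined, through C4, to C9.

In the product `C[C@H:9](O)/[C:4](N)=[O+:8]\[O-:7]` the former H7 is on C9. That means C9-H7 forms and O7-H7 breaks. C4-C9 drops to a single bond, and C4-O8 rises to a double bond. As drawn, O8 ends up with a formal positive charge and O7 with a formal negative one, and C9 becomes a stereocentre bearing methyl, hydroxyl, the former H7 and C4.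

At the saddle point the reacting atoms form a ring of five atoms: C9, C4, O8, O7 and H7. The saddle point and the minima on both sides of it were optimised at B3LYP-D3(BJ)/def2-SVP; the other levels are single points on those geometries.

Questions to keep open while reading on. How high is the barrier for moving H7 from O7 to C9 at the level of the geometries? How high is it at each of the other levels? How does the reaction energy come out at each? What does the dispersion term do to the barrier?

Convention before any energy: energies are given in electronic energy at B3LYP-D3(BJ)/def2-SVP in the gas phase, unless something else is named, and a barrier is counted from the minimum at the reactant end of the path.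

Barriers, going from one level to the next: the barrier in electronic energy above the minimum at the reactant end of the path in the gas phase, always with the saddle point and the minima on both sides as optimised at B3LYP-D3(BJ)/def2-SVP, comes to 30.0 kcal/mol at B3LYP-D3(BJ)/def2-SVP, 30.3 kcal/mol at B3LYP/def2-SVP and 33.4 kcal/mol at M06-2X/def2-TZVP.

Reaction energies get their own paragraph. For the geometry's own level the calculation finds a reaction energy of 4.7 kcal/mol in electronic energy between the minima at the two ends of the path at B3LYP-D3(BJ)/def2-SVP in the gas phase. Next comes a reaction energy of 5.1 kcal/mol in electronic energy between the minima at the two ends of the path at B3LYP/def2-SVP//B3LYP-D3(BJ)/def2-SVP in the gas phase. The third value is a reaction energy of 5.3 kcal/mol in electronic energy between the minima at the two ends of the path at M06-2X/def2-TZVP//B3LYP-D3(BJ)/def2-SVP in the gas phase.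

Now the shifts, same order of levels. On the dispersion term: at B3LYP-D3(BJ)/def2-SVP, in electronic energy, the D3(BJ) dispersion term moves the barrier, counted from the minimum at the reactant end of the path, by 0.4 kcal/mol, which counts as about the same. For the remaining level, in electronic energy in the gas phase, the change from B3LYP-D3(BJ)/def2-SVP to M06-2X/def2-TZVP//B3LYP-D3(BJ)/def2-SVP raises the barrier, counted from the minimum at the reactant end of the path, by 3.5 kcal/mol.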